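Let me look at what is drawn. I start with `C[C:8]#[CH:6]`. C8 carries the methyl group, and C6 carries the terminal hydrogen. Beside it stands `CC(C)(C)[S:1][OH:7]`. S1 carries the tert-butyl group and O7, and O7 carries H7. The product is `CC(C)(C)[S@:1](/[CH:6]=[CH:8]/C)=[O:7]`. I read the bond changes off these structures. C8-H7 forms. C6-S1 forms. O7-H7 breaks. That makes two bonds formed and one broken, with H7 moving from O7 to C8.

As drawn, from left to right, this step is a syn addition of a sulfenic acid to an alkyne over five centres, giving the vinyl sulfoxide.

Now I put down what is open. How high is the barrier of this step? Which kind of energy do I quote it in? From which starting point do I count it?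

What follows is electronic energy at ωB97M-V/def2-TZVP on geometries from B3LYP-D3(BJ)/def2-SVP in the gas phase, with each barrier counted from the separated molecules, wherever nothing else is named. On that footing, the saddle point stands at a barrier of 17.7 kcal/mol in electronic energy above the separated molecules at ωB97M-V/def2-TZVP//B3LYP-D3(BJ)/def2-SVP in the gas phase.

I take the kinds of energy one at a time. With vibrational zero-point terms I write down a barrier of 16.6 kcal/mol in electronic energy with zero-point energy above the separated molecules at ωB97M-V/def2-TZVP//B3LYP-D3(BJ)/def2-SVP in the gas phase. Enthalpy is next, and here the step has a barrier of 15.9 kcal/mol in enthalpy above the separated molecules at ωB97M-V/def2-TZVP//B3LYP-D3(BJ)/def2-SVP in the gas phase. Free energy comes after that, and the calculation finds a barrier of 27.5 kcal/mol in free energy (harmonic, 1 atm) above the separated molecules at ωB97M-V/def2-TZVP//B3LYP-D3(BJ)/def2-SVP in the gas phase.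

The low modes come next. The treatment after Grimme places each vibration's entropy between that of a harmonic oscillator and that of a free rotor, closer to the rotor the softer the vibration, while zero-point energy and enthalpy stay harmonic. With it I note a barrier of 28.1 kcal/mol in free energy (low modes after Grimme, 1 atm) above the separated molecules at ωB97M-V/def2-TZVP//B3LYP-D3(BJ)/def2-SVP in the gas phase.

Now I change the standard state. The harmonic treatment gives a barrier of 25.6 kcal/mol in free energy (harmonic, 1 M) above the separated molecules at ωB97M-V/def2-TZVP//B3LYP-D3(BJ)/def2-SVP in the gas phase. With the low modes treated after Grimme I land on a barrier of 26.2 kcal/mol in free energy (low modes after Grimme, 1 M) above the separated molecules at ωB97M-V/def2-TZVP//B3LYP-D3(BJ)/def2-SVP in the gas phase.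

So far every count has started from the separated molecules. The two partners also form a complex, and I take that as my second starting point. From there I read a barrier of 23.4 kcal/mol in electronic energy above the complex of the two partners at ωB97M-V/def2-TZVP//B3LYP-D3(BJ)/def2-SVP in the gas phase. In free energy the same saddle point stands at a barrier of 23.3 kcal/mol in free energy (low modes after Grimme, 1 M) above the complex of the two partners at ωB97M-V/def2-TZVP//B3LYP-D3(BJ)/def2-SVP in the gas phase.

How far apart do the two starting points lie? Counted from the complex of the two partners the barrier in electronic energy at B3LYP-D3(BJ)/def2-SVP in the gas phase is 7.6 kcal/mol higher than counted from the separated molecules. The depth of the complex is no sharp number here: in a double-zeta basis close partners borrow each other's basis functions, and that lowers both the complex and the transition state by a few kcal/mol against the separated molecules.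

Where does the step lead? The path shows a -19.0 kcal/mol reaction energy in electronic energy between the minima at the two ends of the path at B3LYP-D3(BJ)/def2-SVP in the gas phase. The step closes with a -24.2 kcal/mol reaction energy in electronic energy between the minima at the two ends of the path at ωB97M-V/def2-TZVP//B3LYP-D3(BJ)/def2-SVP in the gas phase.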